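What is the barrier of this step, when one saddle point seems to carry several different numbers?

Begin with the ring of five atoms in which the bonds change, and read it off the step as drawn: `C1C[N+:9]([O-:3])=[CH:1]C1.C[C:6]#[C:4]c1cccnc1>>C[C:6]1=[C:4](c2cccnc2)[C@H:1]2CCC[N:9]2[O:3]1`. C1, N9 and O3 come from `[O-:3][N+:9]1=[CH:1]CCC1`, while C4 and C6 come from the triple bond of `C[C:6]#[C:4]c1cccnc1`, where C4 carries the pyridine ring and C6 the methyl group. Two bonds form, C1-C4 and O3-C6. C1-N9 drops to a single bond, and C4-C6 is a double bond in the product. The step drawn here, read from left to right, is a 1,3-dipolar cycloaddition of a nitrone to an alkyne.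

That settles the atoms. Your question now divides into three. Above which minimum is the saddle point counted? How far apart do the possible starting points lie? What becomes of the figure when the method changes?

Let us fix a convention before any figure: energies are given in electronic energy at ωB97M-V/def2-TZVP//B3LYP-D3(BJ)/def2-SVP in the gas phase and a barrier is counted from the separated molecules, unless something else is named. On that convention the calculation arrives at a barrier of 11.0 kcal/mol at ωB97M-V/def2-TZVP//B3LYP-D3(BJ)/def2-SVP in the gas phase, in electronic energy, above the separated molecules. That is one correct answer to your question.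

The path also has a minimum at its reactant end, the complex of the two partners, and this minimum is a starting point of its own. Count from there, and the same saddle point carries a barrier of 19.6 kcal/mol at ωB97M-V/def2-TZVP//B3LYP-D3(BJ)/def2-SVP in the gas phase, in electronic energy, above the complex of the two partners.

How far apart do the two zeros lie on the structures' own level? Counted from the complex of the two partners the barrier in electronic energy at B3LYP-D3(BJ)/def2-SVP in the gas phase is 10.6 kcal/mol higher than counted from the separated molecules. Keep basis-set superposition in mind: with a double-zeta basis, partners that sit close use each other's basis functions, so the complex and the saddle point both come out a few kcal/mol too low relative to the separated molecules.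

Now return to the separated molecules, keep the structures as they are, and change only the method used for the energy. One set of structures, the saddle point and the minima on both sides as optimised at B3LYP-D3(BJ)/def2-SVP, gives a barrier in electronic energy above the separated molecules in the gas phase of 6.8 kcal/mol at B3LYP-D3(BJ)/def2-SVP, 15.7 kcal/mol at B3LYP/6-31G(d), 9.5 kcal/mol at PBE0-D3(BJ)/def2-TZVP, 9.1 kcal/mol at ωB97X-D/def2-SVP and 11.0 kcal/mol at ωB97M-V/def2-TZVP. Next, set three of these figures beside the one from the level that produced the geometries. From B3LYP-D3(BJ)/def2-SVP to ωB97X-D/def2-SVP//B3LYP-D3(BJ)/def2-SVP the barrier, counted from the separated molecules, rises by 2.3 kcal/mol; both barriers are in electronic energy in the gas phase. In the same way, from B3LYP-D3(BJ)/def2-SVP to PBE0-D3(BJ)/def2-TZVP//B3LYP-D3(BJ)/def2-SVP the barrier, counted from the separated molecules, rises by 2.7 kcal/mol; both barriers are in electronic energy in the gas phase. Likewise, from B3LYP-D3(BJ)/def2-SVP to B3LYP/6-31G(d)//B3LYP-D3(BJ)/def2-SVP the barrier, counted from the separated molecules, rises by 8.9 kcal/mol; both barriers are in electronic energy in the gas phase.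

One question remains: where does the step lead? It leads to `C[C:6]1=[C:4](c2cccnc2)[C@H:1]2CCC[N:9]2[O:3]1`, in which the new five-membered ring holds C1, N9, O3, C4 and C6 and shares the C1-N9 bond with the saturated ring. The structures' own level gives a -38.0 kcal/mol reaction energy at B3LYP-D3(BJ)/def2-SVP in the gas phase, in electronic energy, between the minima at the two ends of the path. The step ends with a -41.7 kcal/mol reaction energy at ωB97M-V/def2-TZVP//B3LYP-D3(BJ)/def2-SVP in the gas phase, in electronic energy, between the minima at the two ends of the path.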